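`C[Si](C)(C)Cc1ccc(-[c:9]2[n:4][s:2][c:6](=O)[o:3]2)o1`

How high is the barrier when these furan-bearing rings lose carbon dioxide, and what changes along with it from one member to the next?

Start with the bonds. Two bonds have to break, C9-O3 and S2-C6, and both belong to the ring that carries the carbonyl group. C6-O3 rises to a double bond, and C6 leaves with O3 and the carbonyl oxygen as carbon dioxide. In the other product, C9 and N4 are joined by a triple bond, with a formal positive charge on N4 and a formal negative charge on the terminal atom S2. No two atoms that start apart become bonded to each other: the whole event is a ring coming apart. Written out for one member, the reaction is `C[Si](C)(C)Cc1ccc(-[c:9]2[n:4][s:2][c:6](=O)[o:3]2)o1>>C[Si](C)(C)Cc1ccc([C:9]#[N+:4][S-:2])o1.O=[C:6]=[O:3]`.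

Now read the five reactants. Each has the same five-membered ring with its carbonyl group, bonded through one ring carbon to a furan. That ring carbon is C9. The furan oxygen stands between the carbon that holds C9 and the carbon that holds the varied group. None of the varied groups is bonded to a reacting atom.

The reactants are `C[Si](C)(C)Cc1ccc(-c2nsc(=O)o2)o1` with (trimethylsilyl)methyl, `O=c1oc(-c2ccc(-c3ccc([N+](=O)[O-])cc3)o2)ns1` with 4-nitrophenyl, `O=c1oc(-c2ccc(Cc3ccccc3)o2)ns1` with benzyl, `COC(=O)c1ccc(-c2ccc(-c3nsc(=O)o3)o2)cc1` with 4-(methoxycarbonyl)phenyl and `O=c1oc(-c2ccc(-c3cc(F)cc(F)c3)o2)ns1` with 3,5-difluorophenyl. Two of these groups reach the furan through a methylene carbon: (trimethylsilyl)methyl, which goes on to a silicon atom with three methyl groups, and benzyl, which goes on to a benzene ring. The other three join the furan directly through a carbon of a benzene ring. In 4-nitrophenyl and 4-(methoxycarbonyl)phenyl, that ring carries one substituent, the nitro group or the ester group, opposite the furan. In 3,5-difluorophenyl it carries two fluorine atoms, each separated by one ring carbon from the carbon that holds the furan.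

So the open questions are these: how high is each climb, and which other quantity changes from member to member along with it?

One convention covers the energies from here on: barriers are counted from the reactant at its lowest located minimum; unless something else is named they are given in electronic energy, in the gas phase, at ωB97M-V/def2-TZVP//B3LYP-D3(BJ)/def2-SVP. Side by side, the barrier in electronic energy above the reactant at its lowest located minimum at ωB97M-V/def2-TZVP//B3LYP-D3(BJ)/def2-SVP in the gas phase for the (trimethylsilyl)methyl member, 39.5 kcal/mol, is lower than that for the 4-nitrophenyl member, 44.3 kcal/mol. For a second pair, the barrier in electronic energy above the reactant at its lowest located minimum at ωB97M-V/def2-TZVP//B3LYP-D3(BJ)/def2-SVP in the gas phase for the benzyl member, 42.7 kcal/mol, and that for the 4-(methoxycarbonyl)phenyl member, 43.6 kcal/mol, are about the same. Beside them stands a 43.9 kcal/mol barrier in electronic energy above the reactant at its lowest located minimum at ωB97M-V/def2-TZVP//B3LYP-D3(BJ)/def2-SVP in the gas phase for the 3,5-difluorophenyl member. The five cover a range of 4.8 kcal/mol between the lowest and the highest value of the barrier in electronic energy above the reactant at its lowest located minimum at ωB97M-V/def2-TZVP//B3LYP-D3(BJ)/def2-SVP in the gas phase in the series.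

Does the reaction energy change from member to member along with the barrier? In rising order of the reaction energy in electronic energy between the separate, relaxed molecules of the two sides at ωB97M-V/def2-TZVP//B3LYP-D3(BJ)/def2-SVP in the gas phase: the (trimethylsilyl)methyl member, 21.7 kcal/mol, and the benzyl member, 21.8 kcal/mol, and the 4-(methoxycarbonyl)phenyl member, 22.1 kcal/mol, and the 3,5-difluorophenyl member, 22.2 kcal/mol, and the 4-nitrophenyl member, 22.4 kcal/mol, about the same.

Next comes the saddle point itself, and with it a second convention: the bond orders are of Wiberg's kind, in the IAO basis, at B3LYP-D3(BJ)/def2-SVP. How far along the path does that point stand? The transition state of the (trimethylsilyl)methyl member is central, while the transition state of the 4-nitrophenyl member is late. Likewise, the transition state of the benzyl member is late, the transition state of the 4-(methoxycarbonyl)phenyl member is late and the transition state of the 3,5-difluorophenyl member is late. Looking at the bonds that break, on average the two breaking bonds stand at 58% of their change in bond order at the transition state of the (trimethylsilyl)methyl member, and on average the two breaking bonds stand at 62% of their change in bond order at the transition state of the 4-nitrophenyl member.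

Which of the two breaking bonds has come further? C9-O3 is further along than S2-C6 at the transition state of the (trimethylsilyl)methyl member, and C9-O3 is further along than S2-C6 at the transition state of the 4-nitrophenyl member. The three remaining members give the same answer: at the transition state of the benzyl member, S2-C6 is less advanced than C9-O3, at the transition state of the 4-(methoxycarbonyl)phenyl member, C9-O3 is further along than S2-C6 and at the transition state of the 3,5-difluorophenyl member, C9-O3 is further along than S2-C6.

How evenly do the two bonds change across the series? In rising order of the synchronicity at the transition state: the (trimethylsilyl)methyl member, 0.72; the benzyl member, 0.81, and the 4-(methoxycarbonyl)phenyl member, 0.82, and the 3,5-difluorophenyl member, 0.83, and the 4-nitrophenyl member, 0.84, about the same.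

That leaves the lengths themselves. The optimised structures have 2.04 Å for C9-O3 and 2.10 Å for S2-C6 at the transition state of the (trimethylsilyl)methyl member, and 2.02 Å for C9-O3 and 2.24 Å for S2-C6 at the transition state of the 4-nitrophenyl member. The other three have 2.04 Å for C9-O3 and 2.20 Å for S2-C6 at the transition state of the benzyl member, 2.03 Å for C9-O3 and 2.22 Å for S2-C6 at the transition state of the 4-(methoxycarbonyl)phenyl member and 2.02 Å for C9-O3 and 2.23 Å for S2-C6 at the transition state of the 3,5-difluorophenyl member.

Does the S2-C6 distance at the transition state go along with the barrier?

Among the five members, in every pair that differs in both, the lower barrier in electronic energy above the reactant at its lowest located minimum at ωB97M-V/def2-TZVP//B3LYP-D3(BJ)/def2-SVP in the gas phase goes with the shorter S2-C6 distance at the transition state; in one further pair the barrier differs though that distance does not.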